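`COc1ccccc1[C:2](=[CH2:7])[CH2:4][S@+:5](C)[CH2-:9]`

The bonds at stake are C7-C9, which forms, and C4-S5, which breaks, in `COc1ccccc1[C:2](=[CH2:7])[CH2:4][S@+:5](C)[CH2-:9]>>COc1ccccc1[C:2]([CH2:7][CH2:9][S:5]C)=[CH2:4]`. As drawn, S5 carries the positive formal charge and C9, bonded to it, the negative one. C2 bears a methoxy-substituted phenyl ring and is joined to C4 and, by the drawn double bond, to C7. Across the step, C2-C4 rises to a double bond and C7-C2 drops to a single bond. At the transition state the reacting atoms form a ring of five atoms. As drawn, from left to right, this step is a [2,3]-sigmatropic rearrangement of an allylic sulfonium or ammonium ylide.

What is open can be put as three questions. How high is the barrier of this step? What becomes of that number as one kind of energy replaces another? From which minimum is it counted?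

Unless something else is named, an energy here is an electronic energy at ωB97M-V/def2-TZVP on geometries from B3LYP-D3(BJ)/def2-SVP in the gas phase and a barrier is counted from the reactant at its lowest located minimum. In the calculation, the step has a 6.9 kcal/mol barrier at ωB97M-V/def2-TZVP//B3LYP-D3(BJ)/def2-SVP in the gas phase, in electronic energy, above the reactant at its lowest located minimum.

Zero-point energy is the next term to enter. With it, the step has a 6.0 kcal/mol barrier at ωB97M-V/def2-TZVP//B3LYP-D3(BJ)/def2-SVP in the gas phase, in electronic energy with zero-point energy, above the reactant at its lowest located minimum. At B3LYP-D3(BJ)/def2-SVP in the gas phase, electronic energy with zero-point energy in place of electronic energy moves the barrier, counted from the reactant at its lowest located minimum, by 0.9 kcal/mol: the two values count as about the same.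

The enthalpy of activation is the difference in enthalpy between the transition state and the reactant, which adds zero-point and thermal terms to the electronic energy. The computed step has a 5.8 kcal/mol barrier at ωB97M-V/def2-TZVP//B3LYP-D3(BJ)/def2-SVP in the gas phase, in enthalpy, above the reactant at its lowest located minimum. At B3LYP-D3(BJ)/def2-SVP in the gas phase, enthalpy in place of electronic energy lowers the barrier, counted from the reactant at its lowest located minimum, by 1.1 kcal/mol.

Free energy comes next, at first with every mode treated as harmonic. The step then has a 6.3 kcal/mol barrier at ωB97M-V/def2-TZVP//B3LYP-D3(BJ)/def2-SVP in the gas phase, in free energy (harmonic, 1 atm), above the reactant at its lowest located minimum. At B3LYP-D3(BJ)/def2-SVP in the gas phase, free energy (harmonic, 1 atm) in place of electronic energy moves the barrier, counted from the reactant at its lowest located minimum, by 0.6 kcal/mol: the two values count as about the same.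

The treatment of the low modes is the next choice. Here the step has a 6.1 kcal/mol barrier at ωB97M-V/def2-TZVP//B3LYP-D3(BJ)/def2-SVP in the gas phase, in free energy (low modes after Grimme, 1 atm), above the reactant at its lowest located minimum. At B3LYP-D3(BJ)/def2-SVP in the gas phase, free energy (low modes after Grimme, 1 atm) in place of electronic energy moves the barrier, counted from the reactant at its lowest located minimum, by 0.8 kcal/mol: the two values count as about the same.

The standard state remains to be changed, for each of these two treatments. The harmonic treatment now yields a 6.3 kcal/mol barrier at ωB97M-V/def2-TZVP//B3LYP-D3(BJ)/def2-SVP in the gas phase, in free energy (harmonic, 1 M), above the reactant at its lowest located minimum. The treatment after Grimme yields a 6.1 kcal/mol barrier at ωB97M-V/def2-TZVP//B3LYP-D3(BJ)/def2-SVP in the gas phase, in free energy (low modes after Grimme, 1 M), above the reactant at its lowest located minimum.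

From where, then, is the climb counted? All the values so far start from the reactant at its lowest located minimum. The minimum at the reactant end of the path is a starting point of its own. Counted from there, the step has a 5.2 kcal/mol barrier at ωB97M-V/def2-TZVP//B3LYP-D3(BJ)/def2-SVP in the gas phase, in electronic energy, above the minimum at the reactant end of the path.

The path ends at `[CH2:4]=[C:2]([CH2:7][CH2:9][S:5]C)c1ccccc1OC`, where C7-C9 is a new bond and C4-S5 is lost. The step has a reaction energy of -55.0 kcal/mol at B3LYP-D3(BJ)/def2-SVP in the gas phase, in electronic energy, between the minima at the two ends of the path. It also has a reaction energy of -54.5 kcal/mol at ωB97M-V/def2-TZVP//B3LYP-D3(BJ)/def2-SVP in the gas phase, in electronic energy, between the minima at the two ends of the path.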